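As a chemist I start with what is drawn: `C[C:7](C)=[CH2:9].C/[CH:1]=[N:3]/[C:6]#N>>C[C:1]#[N:3].C[C:7](C)([C:6]#N)[CH3:9]`. In `[CH2:9]=[C:7](C)C`, C7 carries two methyl groups and is double-bonded to the methylene end C9. In `C/[CH:1]=[N:3]/[C:6]#N`, C1 carries a methyl group and the hydrogen H1 and is double-bonded to N3, and N3 carries the cyano group through C6.

Comparing the two sides, C9-H1 and C7-C6 form, while H1-C1 and C6-N3 break. So the hydrogen goes from C1 to the methylene end, and the cyano group goes from N3 to C7. One product is the nitrile `CC#N`, and the other is `C[C:7](C)([CH3:9])[C:6]#N`, with a new quaternary carbon at C7. At the saddle point the reacting atoms form a ring of six atoms.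

The saddle point and the minima on both sides were optimised at B3LYP-D3(BJ)/def2-SVP, and every other level here is a single point on those geometries. How high is the barrier, and how far does the number differ from level to level?

To begin, what follows is electronic energy at B3LYP-D3(BJ)/def2-SVP in the gas phase wherever nothing else is named, with each barrier counted from the separated molecules. The calculation has a 53.1 kcal/mol barrier in electronic energy above the separated molecules at B3LYP-D3(BJ)/def2-SVP in the gas phase. The single points on those structures start with a 60.5 kcal/mol barrier in electronic energy above the separated molecules at B3LYP/def2-SVP//B3LYP-D3(BJ)/def2-SVP in the gas phase. Next comes a 62.3 kcal/mol barrier in electronic energy above the separated molecules at M06-2X/def2-TZVP//B3LYP-D3(BJ)/def2-SVP in the gas phase. The remaining single point gives a 62.8 kcal/mol barrier in electronic energy above the separated molecules at ωB97M-V/def2-TZVP//B3LYP-D3(BJ)/def2-SVP in the gas phase.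

What about the two sides of the reaction, products set against starting materials? The geometry's own level gives a -21.8 kcal/mol reaction energy in electronic energy between the separate, relaxed molecules of the two sides at B3LYP-D3(BJ)/def2-SVP in the gas phase. In the same order as before, the single points start with a -20.1 kcal/mol reaction energy in electronic energy between the separate, relaxed molecules of the two sides at B3LYP/def2-SVP//B3LYP-D3(BJ)/def2-SVP in the gas phase. Next comes a -28.0 kcal/mol reaction energy in electronic energy between the separate, relaxed molecules of the two sides at M06-2X/def2-TZVP//B3LYP-D3(BJ)/def2-SVP in the gas phase. The remaining single point gives a -28.5 kcal/mol reaction energy in electronic energy between the separate, relaxed molecules of the two sides at ωB97M-V/def2-TZVP//B3LYP-D3(BJ)/def2-SVP in the gas phase.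

Now back to the barrier, and the gaps between levels. For the pair that share a basis set, at B3LYP-D3(BJ)/def2-SVP, in electronic energy, the D3(BJ) dispersion term lowers the barrier, counted from the separated molecules, by 7.4 kcal/mol. Taking the next level in the same order, set against B3LYP-D3(BJ)/def2-SVP, M06-2X/def2-TZVP//B3LYP-D3(BJ)/def2-SVP raises the barrier, counted from the separated molecules, by 9.2 kcal/mol, both in electronic energy in the gas phase. And for the remaining level, set against B3LYP-D3(BJ)/def2-SVP, ωB97M-V/def2-TZVP//B3LYP-D3(BJ)/def2-SVP raises the barrier, counted from the separated molecules, by 9.7 kcal/mol, both in electronic energy in the gas phase.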